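Every bond stays in place on both sides of this step, and the same atoms stay joined. The molecule is `c1c(cccc1[N+](=O)[O-])-c1no[c:6]([n:3]1)[N:2]([CH:1](C)C)[C:5](=[O:4])C`. No bond forms or breaks: this is a turn about the bond from carbon to nitrogen in an N-aryl amide. N2 carries the acetyl group through C5, the isopropyl group through C1, and the oxadiazole ring through C6, and that ring bears a nitrophenyl group on its far carbon. Geometries and energies stem from OrbMol v2 (a neural network potential). The moving part is C5-N2, with O4 and the acetyl methyl on one end and C1 and C6 on the other. Inside the ring, N3 sits beside C6, with the ring oxygen on the other side of that carbon.

The drawing leaves several questions open. Which group faces O4 at each end? How far does C5-N2 stretch on the way up? Does N2 keep its three bonds in one plane? Do the neighbouring groups stay still while the acetyl group turns? And what does the passage cost in energy?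

In the starting form C1 stands on the side of O4, and in the final form C6 does. At the top of the barrier both groups on N2 lean toward O4, one on each face of the carbonyl plane. In the starting form the dihedral angle O4-C5-N2-C1 is about 5°, at the top of the barrier 80°, in the final form about 165°. In the starting form the dihedral angle O4-C5-N2-C6 is about 175°, at the top of the barrier -75°, in the final form about 0°. C5-N2 comes to 1.46 Å at the top of the barrier, against 1.41 Å in the starting form and 1.40 Å in the final form. At the top of the barrier C5-O4 measures 1.19 Å; it is 1.21 Å in the starting form and 1.21 Å in the final form. In the starting form the sum of the three bond angles at N2 is 359°, at the top of the barrier about 355°, in the final form 358°.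

Now the neighbours of the moving part. A turn about N2-C6 comes with the motion. The twist about N2-C6 (zero when flat) moves from about 40° through about 15° at the top of the barrier to about 50°. The group joined through N2-C1 turns as well.

All of these shapes belong to one calculated path. The potential aims to copy ωB97M-V/def2-TZVPD. The energies can now be read along that path. Counting starts at the first minimum, with gas-phase electronic energy. The climb from the starting form meets a barrier of 9.6 kcal/mol. A single initial conformer underlies the barrier. The same path carries a return barrier of 6.3 kcal/mol. The second minimum sits 3.3 kcal/mol above the first. Only one of the two paths over the top was calculated.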